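`CO[c:4]1[cH:7][cH:9]o[cH:3]1.FC(F)(F)[CH:2]=[O:5]`

Which bonds change in this step, and what barrier does it have? The structures show a methoxy group on C4 of a furan ring, directly beside C3, and a trifluoromethyl group on the aldehyde carbon C2, which also bears one hydrogen: `CO[c:4]1[cH:7][cH:9]o[cH:3]1.FC(F)(F)[CH:2]=[O:5]>>CO[C:4]1=[CH:7][C@H:9]2O[C@@H:3]1[O:5][C@H:2]2C(F)(F)F`. As drawn, from left to right, this step is a hetero-Diels-Alder reaction of a diene with a heterodienophile. The furan `CO[c:4]1[cH:7][cH:9]o[cH:3]1` is a five-membered ring of one oxygen and four carbons, and the methoxy group is its only substituent. Its carbons run C3, C4, C7, C9, with the ring oxygen joining C9 back to C3, and each of C3, C7 and C9 bears one hydrogen. Written with localised bonds, the ring has C4-C3 and C9-C7 as its two double bonds, so C3 and C9 are the ends of the diene, and both are bonded to the ring oxygen. The other partner, `[O:5]=[CH:2]C(F)(F)F`, is trifluoroacetaldehyde, and its C2-O5 double bond is the heterodienophile. Two bonds form: C9-C2 forms between the diene end remote from the methoxy group and the aldehyde carbon, and C3-O5 forms between the diene end beside C4 and the aldehyde oxygen. In the same step C4-C3 drops to a single bond, C9-C7 drops to a single bond, C7-C4 rises to a double bond, and C2-O5 drops to a single bond. The product `CO[C:4]1=[CH:7][C@H:9]2O[C@@H:3]1[O:5][C@H:2]2C(F)(F)F` has a new six-membered ring of C2, C9, C7, C4, C3 and O5, and the furan oxygen now bridges C3 and C9 across it. C3 now bears O5, the bridging oxygen and a hydrogen; C9 bears C2, the bridging oxygen and a hydrogen; C2 bears C9, O5, a hydrogen and the trifluoromethyl group; and the methoxy group stands on C4, at the new double bond to C7. Gas phase, electronic energies, barriers from the separated molecules; the geometries come from B3LYP-D3(BJ)/def2-SVP. At B3LYP/def2-SVP this step's barrier is 16.4 kcal/mol, at B3LYP-D3(BJ)/def2-SVP 9.7 kcal/mol: a move by -6.7 kcal/mol. Its class, 638 steps computed alike, has a median of -7.2 kcal/mol for that change, with eight of ten from -8.9 kcal/mol to -6.0 kcal/mol: this step lies inside that span. In eight of ten or more of these steps the class's median, added to the barrier at B3LYP/def2-SVP, gave the barrier at B3LYP-D3(BJ)/def2-SVP to within 1.7 kcal/mol: on a next step of the class computed alike allow for that much. This step's own sum, 9.2 kcal/mol, misses its barrier at B3LYP-D3(BJ)/def2-SVP by 0.5 kcal/mol: within the allowance.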